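Student: How high is the barrier of this step, and what does its transition state look like?

Tutor: Begin with what the forecaster could see: the structures and the bonds that change. It could see no number of the calculation. This is what lay in front of it: `c12CCS(=O)(=O)O[c:2]1[cH:9][c:1](cc2)OCc1ccccc1.[CH3:4]>>C12=CC=[C:1]([C@H:9]([C:2]2OS(=O)(CC1)=O)[CH3:4])OCc1ccccc1`. The drawing shows an attack of a small carbon radical at a ring carbon of a six-membered aromatic ring.

Read the drawing with care. C4 is the methyl carbon, and C9-C4 is the one bond that forms. C9 is bonded to C1, which carries the benzyloxy group, and to C2, which carries the ring oxygen bonded to sulfur.

The forecaster reasoned that a strong new bond would repay the lost aromatic character of the ring. The forecaster reasoned that the unpaired electron would spread over C1, C2 and the carbon para to C9. The forecaster thought the benzyloxy oxygen could offer some stabilisation through a lone pair. It judged the ring oxygen to be a poorer donor. The forecaster reasoned that the weakly nucleophilic methyl radical would get no push from the ether oxygen, while the pull of the sulfonate might help a little. The forecaster concluded that these effects would largely offset each other. The barrier was therefore expected to lie close to that of methyl adding to plain benzene. The forecaster expected an early transition state, and it reasoned that the forming bond should be long there.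

Now for the numbers: the scale is gas-phase electronic energy, from the separated molecules. Both geometries and energies stem from OrbMol v2, which is a neural network potential.

This step has a 5.7 kcal/mol barrier. The blind guess of 8.0 kcal/mol for the barrier was 2.3 kcal/mol too high. For the overall step the calculation shows a -22.2 kcal/mol reaction energy between the separate, relaxed molecules of both sides. One initial conformer lies behind the barrier.

Turn now to the ring around C9. The computed geometry has C9-C2 of length 1.38 Å at the reactant end of the path and C1-C9 measuring 1.39 Å at the path's start. Then come C9-C2 measuring 1.40 Å at the saddle point and C1-C9 measuring 1.41 Å in the transition state. Next stand C9-C2 measuring 1.49 Å at the path's end and C1-C9 measuring 1.50 Å at the path's end, beside C9-C4 at 1.54 Å at the product end.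

That leaves the new bond at the heart of your question. The computed structure shows C9-C4 measuring 2.20 Å in the transition state. The forecast of 2.30 Å for C9-C4 came out 0.10 Å too long. The potential imitates ωB97M-V/def2-TZVPD. A fit to DFT on related steps raised the energy of the separated reactants by four tenths of a kcal/mol.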